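In `[cH:8]1[cH:9][n:11][n:10][cH:1][n:3]1.CC(C)(C)[CH:5]=[CH2:7]>>CC(C)(C)[C@H:5]1[C@@H:9]2[CH:8]=[N:3][C@@H:1]([N:10]=[N:11]2)[CH2:7]1`, a tert-butyl group and a hydrogen sit on C5 of the alkene, two hydrogens sit on its methylene end, C7, and one hydrogen sits on each of the three ring carbons of the azine, C1, C8 and C9. The step drawn here, read from left to right, is a Diels-Alder reaction of an azine with an alkene. The azine is a six-membered ring of three carbon and three nitrogen atoms, and its atoms run in the order C8, C9, N11, N10, C1, N3 and back to C8. N10 and N11 are neighbours, while N3 stands alone between C1 and C8. The two reacting ring carbons, C9 and C1, lie opposite each other across the ring. C9 has C8 and N11 as its ring neighbours, and C1 is flanked by the two nitrogens N10 and N3. The alkene reacts through its double bond, C5-C7. Two bonds form: C9-C5 joins the carbon bearing the tert-butyl group to the ring, and C1-C7 joins the methylene end to the ring. C5-C7 drops to a single bond. Within the ring, C9-N11, N10-C1, C8-C9 and C1-N3 each drop to a single bond, while N11-N10 and C8-N3 each rise to a double bond. The product is bicyclic, with C1 and C9 as bridgeheads that each keep their hydrogen. Three two-atom bridges link them: N10 and N11, C8 and N3, and the new saturated bridge of C7 and C5, in which C5 bears the tert-butyl group. Electronic energies in the gas phase, barriers from the separated molecules; both levels on geometries from B3LYP-D3(BJ)/def2-SVP. This step's barrier is 27.5 kcal/mol at B3LYP/def2-SVP and 16.9 kcal/mol at B3LYP-D3(BJ)/def2-SVP: it moves by -10.6 kcal/mol. In its class, 221 steps computed alike, the same change comes to -10.9 kcal/mol in the median and to between -12.2 kcal/mol and -9.5 kcal/mol in eight of ten: this step lies inside that span. A next step of this class computed alike: its barrier at B3LYP/def2-SVP plus the class's median, give or take 1.4 kcal/mol, is what to expect at B3LYP-D3(BJ)/def2-SVP: it held in eight of ten or more of these steps. For this step the sum is 16.6 kcal/mol and the barrier at B3LYP-D3(BJ)/def2-SVP 16.9 kcal/mol: 0.3 kcal/mol apart, within the allowance.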